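`c1csc([C:4]#[N+:5][O-:7])c1.COC[C:1]#[N:3]`

The bonds to be made are C4-N3 and O7-C1, in the reaction as drawn: `c1csc([C:4]#[N+:5][O-:7])c1.COC[C:1]#[N:3]>>COC[c:1]1[o:7][n:5][c:4](-c2cccs2)[n:3]1`. No bonded pair of atoms comes apart: C4-N5 and N3-C1 are triple on the left and sit inside the new ring on the right. C1, O7, N5, C4 and N3 make up that ring of five atoms. The step drawn here, read from left to right, is a 1,3-dipolar cycloaddition of a nitrile oxide to a cyano group.

What has to be known now? How high is the saddle point between these two ends? And when somebody quotes that height, which number is meant?

Any height needs its terms named: unless something else is named, an energy here is an electronic energy at ωB97M-V/def2-TZVP on geometries from B3LYP-D3(BJ)/def2-SVP in the gas phase and a barrier is counted from the separated molecules. The calculation gives a barrier that comes to 11.6 kcal/mol above the separated molecules, in electronic energy at ωB97M-V/def2-TZVP//B3LYP-D3(BJ)/def2-SVP in the gas phase.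

Is that bare figure enough, though, once the molecules vibrate? Zero-point energy brings a barrier that comes to 12.2 kcal/mol above the separated molecules, in electronic energy with zero-point energy at ωB97M-V/def2-TZVP//B3LYP-D3(BJ)/def2-SVP in the gas phase. Its enthalpy counterpart is a barrier that comes to 11.9 kcal/mol above the separated molecules, in enthalpy at ωB97M-V/def2-TZVP//B3LYP-D3(BJ)/def2-SVP in the gas phase. What happens once free energy is asked for? The computed answer is a barrier that comes to 24.3 kcal/mol above the separated molecules, in free energy (harmonic, 1 atm) at ωB97M-V/def2-TZVP//B3LYP-D3(BJ)/def2-SVP in the gas phase. How much hangs on the treatment of the low modes? Treating them differently yields a barrier that comes to 25.4 kcal/mol above the separated molecules, in free energy (low modes after Grimme, 1 atm) at ωB97M-V/def2-TZVP//B3LYP-D3(BJ)/def2-SVP in the gas phase. Which reference stands behind those two figures? The standard state of a free energy for dissolved species is the agreed reference concentration at which each species is taken to be present. Moving to the other standard state, the harmonic treatment yields a barrier that comes to 22.4 kcal/mol above the separated molecules, in free energy (harmonic, 1 M) at ωB97M-V/def2-TZVP//B3LYP-D3(BJ)/def2-SVP in the gas phase. The low-mode treatment then yields a barrier that comes to 23.5 kcal/mol above the separated molecules, in free energy (low modes after Grimme, 1 M) at ωB97M-V/def2-TZVP//B3LYP-D3(BJ)/def2-SVP in the gas phase.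

Does the electronic barrier itself depend on the method? Keep the geometries and vary the level: one set of structures, the saddle point and the minima on both sides as optimised at B3LYP-D3(BJ)/def2-SVP, gives a barrier in electronic energy above the separated molecules in the gas phase of 8.7 kcal/mol at B3LYP-D3(BJ)/def2-SVP, 7.1 kcal/mol at B3LYP-D3(BJ)/6-31G(d), 11.6 kcal/mol at M06-2X/6-31G(d) and 11.6 kcal/mol at ωB97M-V/def2-TZVP. Two comparisons with the geometry's own level remain to be made. In the one, set against B3LYP-D3(BJ)/def2-SVP, B3LYP-D3(BJ)/6-31G(d)//B3LYP-D3(BJ)/def2-SVP lowers the barrier, counted from the separated molecules, by 1.6 kcal/mol; both barriers are in electronic energy in the gas phase. In the other, set against B3LYP-D3(BJ)/def2-SVP, M06-2X/6-31G(d)//B3LYP-D3(BJ)/def2-SVP raises the barrier, counted from the separated molecules, by 2.9 kcal/mol; both barriers are in electronic energy in the gas phase.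

What does a surrounding continuum do to the barrier? Two models of one solvent come next: the barrier, counted from the separated molecules, rises by 4.3 kcal/mol on the way from the gas phase into a conductor-like polarizable continuum model of acetonitrile, at B3LYP-D3(BJ)/def2-SVP, in electronic energy; the barrier, counted from the separated molecules, rises by 3.9 kcal/mol on the way from the gas phase into the SMD (solvation model based on density) continuum model of acetonitrile, at B3LYP-D3(BJ)/def2-SVP, in electronic energy. Two models of a second solvent complete the question: the barrier, counted from the separated molecules, rises by 2.3 kcal/mol on the way from the gas phase into a conductor-like polarizable continuum model of toluene, at B3LYP-D3(BJ)/def2-SVP, in electronic energy; the barrier, counted from the separated molecules, rises by 2.2 kcal/mol on the way from the gas phase into the SMD (solvation model based on density) continuum model of toluene, at B3LYP-D3(BJ)/def2-SVP, in electronic energy.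

And where does the step lead? The step has a reaction energy that comes to -52.4 kcal/mol between the minima at the two ends of the path, in electronic energy at ωB97M-V/def2-TZVP//B3LYP-D3(BJ)/def2-SVP in the gas phase. The step also has a reaction energy that comes to -45.5 kcal/mol between the minima at the two ends of the path, in electronic energy at B3LYP-D3(BJ)/def2-SVP in the gas phase.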